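The bonds to be made and broken stand on the labelled reaction `C1N[C@@H:9]([CH:6]=[O:2])[C@H:3]1[OH:4]>>C(N[CH:9]=[CH:6][OH:2])[CH:3]=[O:4]`. A hydrogen-oxygen bond forms, a carbon-carbon bond breaks, a hydrogen-oxygen bond breaks, a carbon-carbon single bond becomes a double bond, a carbon-oxygen single bond becomes a double bond and a carbon-oxygen double bond becomes a single bond: this step and the other members of its class, steps that start from one molecule, taken from two public data sets and computed anew, share this pattern of bonds. The class takes in which changing bonds share an atom and leaves out all else in a structure; in size the members go up to 10 non-hydrogen atoms. The reactant is a four-membered ring of three carbons and one nitrogen, and the nitrogen bears a single hydrogen. C9, a ring carbon bonded to the nitrogen, carries a hydrogen and the formyl group made up of C6 and O2. Its ring neighbour C3 carries a hydrogen and the hydroxyl group made up of O4 and H4. The fourth ring atom is an unlabelled methylene carbon, bonded to C3 and to the nitrogen. C3 and C9 are both stereocentres. O4-H4 breaks and O2-H4 forms. C3-C9 breaks and the ring opens. O4-C3 rises to a double bond, C9-C6 rises to a double bond, and C6-O2 drops to a single bond. At the saddle point the reacting atoms H4, O2, C6, C9, C3 and O4 form a ring of six atoms. The product `[O:4]=[CH:3]CN[CH:9]=[CH:6][OH:2]` is an open chain with an aldehyde at C3 at one end and, at the other, an enol in which C9 bears the nitrogen and O2 now bears the former H4. Counted from the minimum at the reactant end of the path: electronic energies, gas phase, geometries from B3LYP-D3(BJ)/def2-SVP throughout. This step's barrier reads 19.4 kcal/mol at B3LYP-D3(BJ)/def2-SVP and 25.9 kcal/mol at ωB97M-V/def2-TZVP, a move by +6.5 kcal/mol. The 36 steps of its class computed alike show +6.0 kcal/mol in the median for that change, eight of ten between +4.0 kcal/mol and +7.6 kcal/mol: this step lies inside that span. The barrier at ωB97M-V/def2-TZVP of a next step computed alike is estimated by its barrier at B3LYP-D3(BJ)/def2-SVP with the class's median added, give or take 2.0 kcal/mol: eight of ten or more of the counted steps lay inside. If nothing is added, this step's barrier at B3LYP-D3(BJ)/def2-SVP is 6.5 kcal/mol off the one at ωB97M-V/def2-TZVP; the class's median added gives a sum of 25.4 kcal/mol, 0.5 kcal/mol away: within the allowance. This step belongs to the 36 steps counted.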